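Which bonds change in the step `C[C:8](=[C:6]=O)[CH2:4][C:1](=O)O>>C[C:8]1([C:1](=O)O)[C:6](=O)[CH2:4]1`, and how high is its barrier? The bonds to be made are C4-C6 and C1-C8, the bond to be broken is C4-C1, and C8-C6 drops to a single bond. Its class: steps of two public data sets, computed anew, in which bonds between the same elements form, break and change their order in the same pattern. All four of these bonds join carbon to carbon. The reactant is an open-chain ketene that carries a carboxylic acid at the end of a short side chain, and it holds no ring. C6 is the central carbon of the ketene unit: it is double-bonded to C8 on one side and to the ketene oxygen on the other, and it bears nothing else. C8 is the substituted end of that unit and bears a methyl group and the methylene carbon C4. C4 has two hydrogens and stands between C8 and C1. C1 is the carbon of the carboxylic acid, with its carbonyl oxygen and its hydroxyl group. The chain of carbons thus reads C6, C8, C4, C1, and C6 and C1 are not bonded to each other at either end of the reaction. The methyl group, the two hydrogens on C4 and the oxygens stand in no bond that changes, and each stays on the atom that bears it. At the saddle point the reacting atoms C1, C4, C6 and C8 form a ring of four atoms. The product is a cyclopropanone: its new three-membered ring is made of C4, C6 and C8, with C6 now a ketone carbon and C8 now bearing both the methyl group and the carboxylic acid. Both barriers are electronic energies in the gas phase, counted from the minimum at the reactant end of the path, on geometries from B3LYP-D3(BJ)/def2-SVP. This step's barrier is 79.4 kcal/mol at B3LYP/def2-SVP and 79.2 kcal/mol at B3LYP-D3(BJ)/def2-SVP: it moves by -0.2 kcal/mol. The class's own record, 256 steps computed alike: a median move of -0.5 kcal/mol, eight of ten from -1.8 kcal/mol to +0.2 kcal/mol: this step lies inside that span. The class's median move, -0.5 kcal/mol, is small: what counts on a next step of this class computed alike is the allowance: the barrier at B3LYP/def2-SVP with the median added came within 1.3 kcal/mol of the barrier at B3LYP-D3(BJ)/def2-SVP in eight of ten or more of these steps. For this step the sum is 78.9 kcal/mol and the barrier at B3LYP-D3(BJ)/def2-SVP 79.2 kcal/mol: 0.3 kcal/mol apart, within the allowance; without the median added the miss is 0.2 kcal/mol; this step is itself among the 256 steps counted.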